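For the azide `CS(=O)(=O)N=[N+]=[N-]` and the alkynes `[CH:1]#[C:4]B(OC)OC` and `[CH:1]#[C:4]C`, what does the group on C4 do to the barrier of the cycloaddition?

Drawn with labels, the dimethoxyboryl member runs `CS(=O)(=O)[N:9]=[N+:3]=[N-:8].COB(OC)[C:4]#[CH:1]>>COB(OC)[c:4]1[n:8][n:3][n:9](S(C)(=O)=O)[cH:1]1`. The azide is the same in both members: the sulfonyl group sits on N9, N9 is bonded to N3, and N3 is bonded to N8. The group that varies stands on C4, an atom that gains a bond. In one member, boron is bonded directly to C4 and carries two methoxy groups. In the other member, a methyl group takes its place. C1 carries a hydrogen and gains the other new bond. Two bonds form, N8-C4 and N9-C1.

The forecaster reasoned that the methyl group would be a weak donor and would do nothing to help the alkyne bend. The forecaster expected the empty p orbital on boron to lower the empty pi level of the alkyne. That should open a second channel with the occupied orbitals of the azide. The forecaster thought the two methoxy groups would blunt this acceptor somewhat. Boron should also stabilize the bent, partly charged geometry of the alkyne, and the alkyne should bend at a reduced distortion cost. The forecaster concluded that these effects would outweigh the small loss of alkyne nucleophilicity. The forecaster expected the dimethoxyboryl member to have the lower barrier by a moderate margin.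

Here the level is ωB97M-V/def2-TZVP//B3LYP-D3(BJ)/def2-SVP in the gas phase, energies are told in electronic energy and a barrier is measured from the separated molecules, save where something else is named. On the order of the two members, the blind forecast that the dimethoxyboryl member would have the lower barrier holds: the barrier in electronic energy above the separated molecules at ωB97M-V/def2-TZVP//B3LYP-D3(BJ)/def2-SVP in the gas phase for the methyl member, 20.4 kcal/mol, is higher than that for the dimethoxyboryl member, 17.4 kcal/mol. As to the size of the gap, the blind forecast of 2.5 kcal/mol for the gap by which the dimethoxyboryl member would lie below the other, both barriers taken in electronic energy above the separated molecules at ωB97M-V/def2-TZVP//B3LYP-D3(BJ)/def2-SVP in the gas phase, came out 0.5 kcal/mol too small, which counts as a hit. In the calculation, the barrier in electronic energy above the separated molecules at ωB97M-V/def2-TZVP//B3LYP-D3(BJ)/def2-SVP in the gas phase of the methyl member lies 3.0 kcal/mol above that of the dimethoxyboryl member. Alongside it, the barrier in electronic energy above the separated molecules at B3LYP-D3(BJ)/def2-SVP in the gas phase for the methyl member, 14.6 kcal/mol, is higher than that for the dimethoxyboryl member, 11.2 kcal/mol.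

Turning to the transition states, by bond order is meant the Wiberg bond order in the IAO basis, by charge the IAO charge, at B3LYP-D3(BJ)/def2-SVP. Along the path, the transition state is early in both members. The group stands on C4. The bond to ask about next is N8-C4, then N9-C1 at the other alkyne carbon. At the transition state of the dimethoxyboryl member, N9-C1 and N8-C4 are about equally far along, and N8-C4 and N9-C1 are about equally far along at the transition state of the methyl member. The two members are about the same in the mean share of their change in bond order that the two forming bonds have made and the charge on N8, all at the transition state. On the evenness of the two forming bonds, the synchronicity at the transition state of the dimethoxyboryl member, 0.93, is smaller than that at the transition state of the methyl member, 0.99.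

Next come the alkyne carbons. Starting from the atom that carries the varied group, the charge on C4 at the transition state of the dimethoxyboryl member, -0.17 e, is more negative than that at the transition state of the methyl member, -0.02 e. As for where the step ends, the reaction energy in electronic energy between the separate, relaxed molecules of the two sides at ωB97M-V/def2-TZVP//B3LYP-D3(BJ)/def2-SVP in the gas phase for the methyl member, -65.7 kcal/mol, is lower than that for the dimethoxyboryl member, -63.6 kcal/mol. The remaining atom is the terminal carbon of the alkyne. The charge on C1 at the transition state of the dimethoxyboryl member, -0.14 e, is more positive than that at the transition state of the methyl member, -0.18 e.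

Does the charge on C1 at the transition state go along with the barrier in this pair?

In this pair the lower barrier in electronic energy above the separated molecules at ωB97M-V/def2-TZVP//B3LYP-D3(BJ)/def2-SVP in the gas phase goes with the less negative charge on C1 at the transition state.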